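`N[C@@H]1CCCN(c2nc(Nc3ccc(Cl)c(Cl)c3)nc([N:6]3[CH2:2][C@H:5]([NH2:7])[CH2:3][CH2:1][CH2:4]3)n2)C1`

The drawing begins at the primary amino group of a piperidine ring, whose ring nitrogen is bonded to a triazine core; the next triazine carbon carries an anilino bridge to a phenyl ring with adjacent chlorines, and the last triazine carbon carries a further aminopiperidine ring through N6: `N[C@@H]1CCCN(c2nc(Nc3ccc(Cl)c(Cl)c3)nc([N:6]3[CH2:2][C@H:5]([NH2:7])[CH2:3][CH2:1][CH2:4]3)n2)C1`. The moving part is this further ring, C5-C2-N6-C4-C1-C3, with N7 on C5 and the triazine on N6. What happens here is a piperidine ring moving out of its chair. The triazine, the anilino arm and the other piperidine stay bonded as drawn, and start and end carry the same connections. Behind the coordinates and energies stands OrbMol v2, which is a neural network potential.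

The forecaster began at N6, bonded to the electron-poor triazine and sharing its lone pair with that ring, and judged this nitrogen nearly flat, which removed some torsional stiffness and made the piperidine a little easier to distort than plain cyclohexane. It weighed against this the partial double-bond character that held the triazine in the plane of N6 and pressed C2 and C4 against the triazine edge, leaving twisting around C2-N6 and C4-N6 less than free. These influences were taken to cancel roughly, leaving a barrier slightly below that of the parent carbocycle. N7 on C5 was seen as comfortable at the start, free of serious axial contacts, and in the boat-like form it was expected to take an intermediate position, paying some eclipsing along C5-C3 and C5-C2 with no severe clash from a group this small. A weak contact from an amino hydrogen toward a triazine ring nitrogen seemed possible, with only C2 between C5 and N6, and it could slightly stabilise the end form in the gas phase, although the geometry was poor and the chair partly shared the same contact. The distant piperidine and the dichloroanilino arm were treated as spectators. The forecaster therefore pictured a half-chair-like top with several eclipsed bonds and an end form lying well short of that top, somewhat lowered by the flat nitrogen.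

The potential stands in for ωB97M-V/def2-TZVPD. N7 on C5 is equatorial in the starting chair. The ring sets out as a chair and ends as a boat-like form. In the chair the total pucker of the ring is 0.57 Å, at the top of the barrier 0.61 Å, in the boat-like form 0.74 Å. The total of the bond angles around N6 moves from about 355° through 360° at the top of the barrier to about 360°. Energies are gas-phase electronic energy, measured from the first minimum. The path out of the chair makes a climb of 7.5 kcal/mol to the saddle point. The path began from one starting conformer. The step ends 5.1 kcal/mol above its start. The boat-like form faces a barrier of 2.4 kcal/mol for the way back. Other ways out of this chair, and the other chair, were not computed. On the barrier the forecaster gave 9.8 kcal/mol, which is 2.3 kcal/mol too high. For the end minus the start the forecast came to 5.0 kcal/mol, 0.1 kcal/mol too low.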